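`C[C@H:4]1[CH:3]=[CH:9][CH2:8][N:2]=[N:7]1>>C/[CH:4]=[CH:3]\[CH:9]=[CH2:8].[N:2]#[N:7]`

`N#CC[C@@H:4]1[CH:3]=[CH:9][CH2:8][N:2]=[N:7]1>>N#CC/[CH:4]=[CH:3]\[CH:9]=[CH2:8].[N:2]#[N:7]`

Each of the two reactions drawn here, read from left to right, is a retro-Diels-Alder loss of dinitrogen from a 3,6-dihydropyridazine to a diene.

The single change between the two structures is the group on C4: a methyl group in the methyl member, a cyanomethyl group in the cyanomethyl member. Each reactant is a six-membered ring. Round the ring run C4, C3, C9, C8, N2 and N7, with double bonds at C3-C9 and N2-N7. In both reactions C4-N7 and C8-N2 break, and no bond forms. C3-C9 drops to a single bond, C4-C3 rises to a double bond, C9-C8 rises to a double bond, and N2-N7 becomes a triple bond. The varied group sits on C4, an atom that loses its bond to N7. The products are dinitrogen and an open-chain diene running C8, C9, C3, C4, with the methyl or cyanomethyl group still on C4.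

The zero of both barriers is the reactant at its lowest located minimum; electronic energy and the gas phase apply to every barrier here; at 1.0 kcal/mol or less a gap counts as too close to call; one set of geometries, from B3LYP-D3(BJ)/def2-SVP, serves both levels.

At M06-2X/def2-TZVP one finds a barrier of 14.6 kcal/mol for the methyl member and of 16.3 kcal/mol for the cyanomethyl member; the methyl member's is the lower by 1.7 kcal/mol.

The barriers at ωB97M-V/def2-TZVP are 15.7 kcal/mol for the methyl member and 17.3 kcal/mol for the cyanomethyl member: the two lie 1.6 kcal/mol apart, and the methyl member has the lower barrier.

Between M06-2X/def2-TZVP and ωB97M-V/def2-TZVP the two barriers move by +1.1 kcal/mol (the methyl member) and +1.0 kcal/mol (the cyanomethyl member); the gap between the two, counted as the cyanomethyl member's barrier less the methyl member's, changes from +1.7 kcal/mol to +1.6 kcal/mol, by 0.1 kcal/mol.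

For the 315 pairs counted in this class, which 253 reactions make up, a single barrier moves by a median of 1.1 kcal/mol, the gap of a pair by a median of 0.2 kcal/mol, signs left aside; eight of ten gaps stay within 0.3 kcal/mol; the order that is called at M06-2X/def2-TZVP, in 146 pairs, stands at ωB97M-V/def2-TZVP in 133, is turned round in none and is too close to call in 13; this pair is one of those counted.

For a further pair of this class, what the gap is at M06-2X/def2-TZVP serves as the estimate at ωB97M-V/def2-TZVP, and eight of ten stay within 0.3 kcal/mol of that; the barriers themselves move at least twice as far: 1.1 kcal/mol in the median against 0.2 kcal/mol; how true either level is lies outside these numbers.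

Worked on this pair: a move of 0.1 kcal/mol, within the allowance of 0.3 kcal/mol; the order of the two holds, with the methyl member the lower at M06-2X/def2-TZVP as at ωB97M-V/def2-TZVP.

How often such an estimate holds was counted on some computed cases of the class; for further cases it may hold less often.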